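Bonds to make and break in `C[N-:9][N+:2]#[C:1]C(F)(F)F.Clc1ccc(C[C:5]#[CH:8])cc1>>C[n:9]1[n:2][c:1](C(F)(F)F)[cH:8][c:5]1Cc1ccc(Cl)cc1`: C1-C8 forms, joining the carbon end of the three-atom chain to the end carbon of the alkyne; N9-C5 forms, joining the nitrogen end of that chain to the inner alkyne carbon; nothing breaks outright as drawn, and the triple bonds C1-N2 and C8-C5 each become double bonds in the same step. The chain molecule runs C1, N2, N9, with a single bond between N2 and N9. N2 carries a formal positive charge and N9 a formal negative charge. A trifluoromethyl group sits on C1 and a methyl group sits on N9. The other molecule has a hydrogen on C8 and a methylene group on C5, and that methylene group links to a benzene ring with a chlorine para to it. New in the product is a neutral ring of five atoms, closed by the two new bonds and running N9, N2, C1, C8, C5, with the formal charges gone.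
Of this reaction's class 31 reactions are computed by us and summarised on a card (the numbers of one class's reactions, counted together); each is, as drawn, a 1,3-dipolar cycloaddition of a nitrile imine to an alkyne; all of them pair a nitrile imine with a terminal alkyne; of each the card counts the path that bonds the substituted carbon of the alkyne to the nitrogen end of the dipole; they have 17 to 23 non-hydrogen atoms in all. The setting: electronic energy, ωB97M-V/def2-TZVP//B3LYP-D3(BJ)/def2-SVP, the gas phase; a barrier is measured from the separated molecules. The card's median barrier is 3.2 kcal/mol, and eight of ten of its barriers lie between 1.7 kcal/mol and 7.0 kcal/mol. For a member left out, the estimate by the others' median lies 2.1 kcal/mol from its calculated barrier on the mean; it comes within two kcal/mol for 55% of the members. Estimated from the other members alone, this reaction's barrier is 3.2 kcal/mol. 6.8 kcal/mol is the barrier from this reaction's own calculation. The range of eight in ten of the card's barriers has this one inside it. The estimate stands 3.6 kcal/mol too low, which is larger than the 2.1 kcal/mol that the card errs by on the mean. At the saddle point, in eight of ten of the card's reactions C1-C8 measures between 2.26 Å and 2.34 Å; the card's estimate is 2.30 Å, the calculated length 2.28 Å; in eight of ten of the card's reactions N9-C5 measures between 2.55 Å and 2.81 Å; the card's estimate is 2.68 Å, the calculated length 2.56 Å.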